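`CC[C:8](C)=[N+:4]=[N-:5].CS[CH:1]=[CH2:9]`

Start with the ring: at the saddle point the reacting atoms form a ring of five, namely C8, N4, N5, C9 and C1. Where do those five atoms come from? Here is the reaction as drawn: `CC[C:8](C)=[N+:4]=[N-:5].CS[CH:1]=[CH2:9]>>CC[C@:8]1(C)[N:4]=[N:5][CH2:9][C@@H:1]1SC`.

Read the left side slowly with me. On one side you have a diazo compound. C8 carries a methyl group and an ethyl group, and from C8 a chain of three atoms runs through N4 to N5, with a double bond at each link. The formal plus sits on N4 and the formal minus on N5. On the other side you have a small alkene. C1 carries a hydrogen and the methylthio group, and C9 is the bare methylene end, joined to C1 by a double bond.

Now look across the arrow. Which ends meet? C8 is bonded to C1, the carbon with the sulfur on it, and N5 is bonded to C9. So two bonds form, C8-C1 and N5-C9, and each end of the three-atom chain has met one end of the alkene. C8-N4 drops to a single bond. C1-C9 drops to a single bond. N4 and N5 are drawn with a double bond on both sides of the arrow, and the formal charges are gone on the right.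

What does the product look like? Count around it: C8, N4, N5, C9, C1 and back to C8, a ring of five atoms. Where are the substituents? They all stay outside that ring: the methyl and ethyl groups on C8, the methylthio group on C1. Does anything leave? Nothing does: you will find every atom of both partners in the product.

No structure was relaxed in a solvent: each number there rests on single points at the gas-phase geometries and is set against the gas phase; energies are electronic, at B3LYP-D3(BJ)/def2-SVP, the barrier counted from the complex of the two partners; 0.5 kcal/mol or less counts as about the same. For this step the calculation gives a barrier of 18.5 kcal/mol in the gas phase. For acetonitrile, the conductor-like model lowers the barrier by 0.3 kcal/mol; SMD lowers it by 0.5 kcal/mol: both count as about the same as in the gas phase. For toluene, the conductor-like model lowers the barrier by 0.2 kcal/mol; SMD lowers it by 0.2 kcal/mol: both count as about the same as in the gas phase. In the conductor-like model the barrier comes out about the same in acetonitrile and in toluene: 0.1 kcal/mol apart. The charges are IAO charges. The labelled atoms are C8, N4 and N5 of the diazo group and C1 and C9 of the alkene, and at them C8-C1 and N5-C9 form while C8-N4 and C1-C9 drop to single bonds. Signs aside, the labelled atoms bear 0.23 e less charge at the transition state than at the reactant end of the path. Of every 100 steps computed alike whose labelled atoms bear over 0.10 e less charge, signs aside, at the transition state, acetonitrile in the conductor-like model lowers the barrier in 31, leaves it about the same in 35 and raises it in 34: this step is one of the 35 with about the same barrier; in SMD acetonitrile leaves this step's barrier about the same.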